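Which bonds change in the step `CCC[C@@H:8]1[CH2:7][O:3][C:9]1=O>>CCC[CH:8]=[C:9]=O.[CH2:7]=[O:3]`, and how high is its barrier?

C8-C7 and O3-C9 have to be broken, and no bond joins two atoms that were apart in the reactant. C8-C9 rises to a double bond, and C7-O3 rises to a double bond. These are the four bonds of the ring in `CCC[C@@H:8]1[CH2:7][O:3][C:9]1=O`, a four-membered lactone. Going round it, C8 is bonded to C7, C7 to O3, O3 to C9 and C9 back to C8. The two bonds that break share no atom and stand opposite each other in the ring; the two that gain double-bond character are the other opposite pair. Cutting the ring at C8-C7 and O3-C9 therefore leaves two fragments of two ring atoms each: C8 with C9, and C7 with O3.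

Now the atoms one at a time. C8 carries the propyl chain and one hydrogen, and it is the stereocentre of the reactant. C7 is a methylene carbon between C8 and O3. O3 is the ring oxygen of the lactone. C9 is the carbonyl carbon, and its exocyclic oxygen stays double-bonded to it. In the product `CCC[CH:8]=[C:9]=O`, a ketene, C9 has double bonds on both sides, one to C8 and one to that oxygen. C8 there holds the propyl chain and its hydrogen, and the stereocentre is gone. The other product, `[CH2:7]=[O:3]`, is formaldehyde: C7 with its two hydrogens, double-bonded to O3. No hydrogen changes its carbon, and the propyl chain stays as it is. Each atom of the reactant ends up in one of the two products, and all three species are neutral as drawn. What remains is the height of the saddle point between the lactone and the two products.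

Each number in a solvent rests on single points at the gas-phase geometries, in electronic energy at B3LYP-D3(BJ)/def2-SVP, and is set against the gas phase; the barrier is counted from the minimum at the reactant end of the path; up to 0.5 kcal/mol counts as about the same. The calculation gives a barrier of 56.4 kcal/mol in the gas phase. Acetonitrile raises the barrier by 1.4 kcal/mol in the conductor-like model and raises it by 2.0 kcal/mol in SMD. Toluene raises the barrier by 0.8 kcal/mol in the conductor-like model and raises it by 1.3 kcal/mol in SMD. In the conductor-like model the barrier comes out 0.6 kcal/mol higher in acetonitrile than in toluene. Charges are IAO charges. The labelled atoms are the ring atoms C8, C7, O3 and C9, where C8-C7 and O3-C9 break and C8-C9 and C7-O3 rise to double bonds. At the transition state the labelled atoms bear 0.15 e more charge, signs aside, than at the reactant end of the path. Of every 100 of the 2,962 steps computed alike whose labelled atoms bear over 0.10 e more charge, signs aside, at the transition state, acetonitrile in the conductor-like model lowers the barrier in 71, leaves it about the same in 20 and raises it in 9: this step is one of the 9 with the higher barrier; in SMD acetonitrile raises this step's barrier.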